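Here is all that our forecaster saw, and all you get for now: `Clc1cc[n:2]cc1.C#C[CH2:8][N+:6](C)(C)C>>C#C[CH2:8][n+:2]1ccc(Cl)cc1.C[N:6](C)C`. The forecaster thought first of C8: the bonding changes at that carbon should govern the barrier. As drawn, from left to right, this step is a bimolecular transfer of an alkyl group from an onium salt to an azine or azole. Partner A is `Clc1cc[n:2]cc1`, which bears N2, and partner B is `C#C[CH2:8][N+:6](C)(C)C`, which bears N6 and C8.

You can read a few things straight off the drawing. Partner A is a six-membered ring with one nitrogen, and a chlorine sits on the carbon across from that nitrogen. Partner B carries a formal positive charge on its nitrogen, which has four bonds to carbon. In partner B, C8 stands between N6 and the triple bond. N2-C8 forms and C8-N6 breaks.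

What should the triple bond do? The forecaster reasoned that it should spread out the partial bonds at C8 and bring the barrier below that of a plain alkyl centre. And the group that departs? The forecaster judged the amine a respectable leaving group, though one that should leave less readily than a halide. What about the incoming ring? The forecaster reasoned that the chlorine would draw electron density away and make N2 a weaker donor than the nitrogen of a ring without it. Now ask where the exchange should end up. The forecaster argued that the expelled amine was the stronger base, so the exchange should run somewhat uphill. That should shift the transition state toward the product side, with N2-C8 fairly well formed and C8-N6 stretched. The forecaster concluded that the transition state would be late, and it guessed a barrier from the complex and a length for each of the two bonds.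

Now you can open the calculation. Along the path the bonds change in one stage.

How long are the two bonds at the saddle point? Take C8-N6, the bond that breaks. The computed path has C8-N6 measuring 1.52 Å at the reactant end of the path and C8-N6 measuring 2.18 Å at the transition state. The forecast of 2.20 Å for C8-N6 proved 0.02 Å too long, which counts as a hit.

Now look at the bond that forms. The optimised structures have N2-C8 measuring 1.50 Å at the product end of the path and N2-C8 measuring 2.01 Å at the transition state. For this bond, the forecast of 2.05 Å for N2-C8 proved 0.04 Å too long, which counts as a hit. The saddle point also has an angle N2-C8-N6 of 168° at the transition state.

We need one definition for the next question: by bond order is meant the Wiberg bond order in the IAO basis, by charge the IAO charge, at B3LYP-D3(BJ)/ma-def2-SVP (with p functions on hydrogen). How far have the two bonds come? The saddle point carries an N2-C8 bond order of 0.41 at the transition state and a C8-N6 bond order of 0.33. N2-C8 has made 45% of its change in bond order, and C8-N6 has made 64% of its change in bond order. The two forming and breaking bonds have made 55% of their change in bond order on average. The blind forecast that the transition state would be late does not hold: the transition state is central.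

Where does the charge go? On the ring side you find N2 with a charge of -0.33 e at the reactant end of the path and N2 with a charge of -0.14 e at the transition state. On the amine side you find N6 with a charge of 0.08 e at the reactant end of the path and N6 with a charge of -0.11 e at the transition state. Partner A has given up 0.36 e of charge at the transition state, and partner B has taken up 0.36 e of charge at the transition state. And the frontier orbitals? The gap from the HOMO of partner B to the LUMO of partner A at B3LYP-D3(BJ)/ma-def2-SVP (with p functions on hydrogen), 6.8 eV, is smaller than the gap from the HOMO of partner A to the LUMO of partner B at B3LYP-D3(BJ)/ma-def2-SVP (with p functions on hydrogen), 7.1 eV.

Now for the energies, and here is how to read them: unless the sentence names something else, read every energy as electronic energy at ωB97M-V/def2-TZVP on geometries from B3LYP-D3(BJ)/ma-def2-SVP (with p functions on hydrogen) in a conductor-like polarizable continuum model of acetonitrile and every barrier as measured from the complex of the two partners; the geometries were optimised in that medium too. What does it cost to bring each partner into shape? The electronic distortion energy of partner A at B3LYP-D3(BJ)/ma-def2-SVP (with p functions on hydrogen) in a conductor-like polarizable continuum model of acetonitrile, 0.6 kcal/mol, is smaller than that of partner B, 38.7 kcal/mol. Between the two distorted partners the calculation has an electronic interaction energy of -13.1 kcal/mol between the two distorted partners at the transition state at B3LYP-D3(BJ)/ma-def2-SVP (with p functions on hydrogen) in a conductor-like polarizable continuum model of acetonitrile. What separates the two ends of the path? The answer is a reaction energy of 12.6 kcal/mol between the minima at the two ends of the path, in electronic energy at ωB97M-V/def2-TZVP//B3LYP-D3(BJ)/ma-def2-SVP (with p functions on hydrogen) in a conductor-like polarizable continuum model of acetonitrile. What does the medium do? Going from the gas phase to a conductor-like polarizable continuum model of acetonitrile at B3LYP-D3(BJ)/ma-def2-SVP (with p functions on hydrogen), both on the geometries optimised in a conductor-like polarizable continuum model of acetonitrile, in electronic energy, raises the barrier, counted from the separated molecules, by 13.5 kcal/mol.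

So how high is the pass itself? Level after level on the same structures (the saddle point and the minima on both sides, from B3LYP-D3(BJ)/ma-def2-SVP (with p functions on hydrogen)), the barrier in electronic energy above the complex of the two partners in a conductor-like polarizable continuum model of acetonitrile reads 30.4 kcal/mol at B3LYP-D3(BJ)/ma-def2-SVP (with p functions on hydrogen), 29.9 kcal/mol at B3LYP-D3(BJ)/def2-TZVP, 37.3 kcal/mol at M06-2X/def2-TZVP, 32.6 kcal/mol at PBE0-D3(BJ)/def2-TZVP and 36.3 kcal/mol at ωB97M-V/def2-TZVP. The blind forecast of 26.0 kcal/mol for the barrier in electronic energy above the complex of the two partners at ωB97M-V/def2-TZVP//B3LYP-D3(BJ)/ma-def2-SVP (with p functions on hydrogen) in a conductor-like polarizable continuum model of acetonitrile proved 10.3 kcal/mol too low.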